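`COC(=O)[C:7](C#N)=[N+:5]=[N-:6].OC[C:9]#[CH:1]`

The diazo carbon C7 of `COC(=O)[C:7](C#N)=[N+:5]=[N-:6]` carries two groups besides its nitrogen: a methyl ester group and a cyano group, each bonded to C7 through its own carbon. No hydrogen stands on C7. Next to it lies N5, the inner nitrogen of the diazo unit, drawn with a formal positive charge, and beyond N5 lies the terminal nitrogen N6, drawn with a formal negative charge. The alkyne `OC[C:9]#[CH:1]` has a terminal triple bond: C1 bears one hydrogen, and C9 bears a hydroxymethyl group. The reaction as drawn is `COC(=O)[C:7](C#N)=[N+:5]=[N-:6].OC[C:9]#[CH:1]>>COC(=O)[C@:7]1(C#N)[N:5]=[N:6][CH:1]=[C:9]1CO`. As drawn, from left to right, this step is a 1,3-dipolar cycloaddition of a diazo compound to an alkyne. Two bonds form between the molecules, and each joins an end of the diazo unit to an end of the triple bond. C7-C9 joins the diazo carbon to the alkyne carbon that bears the hydroxymethyl group, and N6-C1 joins the terminal nitrogen to the alkyne carbon that bears the hydrogen. The orientation as drawn places the carbon with the ester and cyano groups next to the carbon with the hydroxymethyl group. Within the diazo compound, C7-N5 drops to a single bond; within the alkyne, C9-C1 drops to a double bond. The ester, cyano and hydroxymethyl groups stay as drawn. The product `COC(=O)[C@:7]1(C#N)[N:5]=[N:6][CH:1]=[C:9]1CO` is a five-membered ring of C7, N5, N6, C1 and C9 with no formal charges, a nitrogen-nitrogen double bond between N5 and N6, and a carbon-carbon double bond between C1 and C9. C7 is now a saturated ring carbon bearing the ester and cyano groups, with N5 and C9 as its ring neighbours, and as drawn it is a stereocentre. C9 bears the hydroxymethyl group, and C1 bears its hydrogen and N6. Counted from the separated molecules; in this class two molecules meet at the saddle point; all at B3LYP-D3(BJ)/def2-SVP in the gas phase, the geometries and harmonic frequencies too. Zero-point energy is what a molecule's vibrations keep at absolute zero; a barrier takes in its change from starting point to saddle point. 12.5 kcal/mol in electronic energy, 13.6 kcal/mol with zero-point energy: a correction of +1.1 kcal/mol. 227 reactions counted for the class: a median correction of +0.8 kcal/mol, four in five between +0.5 kcal/mol and +1.2 kcal/mol. What to try on a further reaction of the class: add 0.8 kcal/mol, allow a margin of 0.4 kcal/mol; at least four cases in five stayed inside that. For this reaction the sum is 13.3 kcal/mol, the computed barrier 13.6 kcal/mol: a gap of 0.3 kcal/mol, inside the margin.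

How often such an estimate holds was counted on some computed cases of the class; for further cases it may hold less often.

B3LYP-D3(BJ)/def2-SVP puts this step's electronic barrier too low: on the same geometries ωB97M-V/def2-TZVP gives 19.5 kcal/mol.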